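The forecaster could see the structures, the bonds that change, the level and the medium, but it could see no number of the calculation. The step in question is `Clc1ccccc1[N:9]=[N+:2]=[N-:8].C[C:7](C=O)=[CH2:1]>>C[C@@:7]1(C=O)[N:9](c2ccccc2Cl)[N:2]=[N:8][CH2:1]1`.

The step drawn here, read from left to right, is a 1,3-dipolar cycloaddition of an azide to an alkene.

Partner A is `[N-:8]=[N+:2]=[N:9]c1ccccc1Cl`, which bears N2, N8 and N9, and partner B is `[CH2:1]=[C:7](C)C=O`, which bears C1 and C7. In partner A, N9 carries the aryl ring with its chlorine in the ortho position, and N8 is the terminal nitrogen, with a formal negative charge as drawn. In partner B, C7 carries a methyl group and the aldehyde group, and C1 is the methylene end of the double bond C7-C1. The drawing asks for two new bonds, N9-C7 and N8-C1, and they close a five-membered ring of C1, C7, N2, N8 and N9. C7-C1 drops to a single bond in the drawn product, and N9-N2 drops to a single bond as well.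

What could be said from that alone? The forecaster reasoned that the aldehyde group would make C1 the electrophilic end of the alkene. It mistook N8 for the most nucleophilic end, which in an azide is the substituted nitrogen, here N9. From this it concluded that N8-C1 should be the shorter forming bond at the transition state. The forecaster expected N9-C7 to stay long, with the aryl ring on N9 and the methyl and aldehyde groups on C7 in its way. For the barrier, the forecaster reasoned that the azide would have to bend and give up part of its delocalization. It thought partner B only moderately activated, and it expected no help from the chlorinated aryl ring. The forecaster pictured a transition state that would be moderately advanced and not product-like, and it concluded that the transition state would be central.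

Now to the calculation, and to what has to be known at each point. What sort of path is it? The optimised saddle point has a single imaginary frequency of 402i cm-1, and along the path the bonds change in one stage.

How long are the forming bonds at that point? The structure has an N8-C1 distance of 1.98 Å at the transition state. The forecast of 2.05 Å for N8-C1 came out 0.07 Å too long, which counts as a hit. The other new bond comes in with an N9-C7 distance of 2.22 Å. The forecast of 2.40 Å for N9-C7 came out 0.18 Å too long. The finished ring then carries an N8-C1 distance of 1.48 Å at the product end of the path and an N9-C7 distance of 1.49 Å.

A length alone leaves open how far a bond has come, so a second measure is needed. The charges are IAO charges and the bond orders are of Wiberg's kind, in the IAO basis, at B3LYP-D3(BJ)/def2-SVP. The saddle point has a bond order of 0.47 for N8-C1 at the transition state and a bond order of 0.26 for N9-C7. Among the bonds already present in the partners, it has a bond order of 1.42 for C7-C1, a bond order of 1.38 for N9-N2 and a bond order of 2.05 for N8-N2. N8-C1 stands at 47% of its change in bond order, and N9-C7 stands at 28% of its change in bond order. On average the two forming bonds stand at 38% of their change in bond order. The blind forecast that the transition state would be central does not hold: the saddle point is early.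

Which orbital pair lies closer? The gap from the HOMO of partner A to the LUMO of partner B at B3LYP-D3(BJ)/def2-SVP, 4.7 eV, is smaller than the gap from the HOMO of partner B to the LUMO of partner A at B3LYP-D3(BJ)/def2-SVP, 5.9 eV. And how much charge has moved by the saddle point? Partner A has taken up 0.03 e of charge at the transition state, and partner B has given up 0.03 e of charge at the transition state.

That leaves the question of cost. Energies are given in free energy (harmonic, 1 M) at ωB97M-V/def2-TZVP//B3LYP-D3(BJ)/def2-SVP in the gas phase and a barrier is counted from the complex of the two partners, unless something else is named. Each partner must deform to reach the saddle point, and the electronic distortion energy of partner B at B3LYP-D3(BJ)/def2-SVP in the gas phase, 8.1 kcal/mol, is smaller than that of partner A, 22.9 kcal/mol. Against this stands an electronic interaction energy of -22.1 kcal/mol between the two distorted partners at the transition state at B3LYP-D3(BJ)/def2-SVP in the gas phase. What is the balance of the whole step? The calculation gives a reaction energy that comes to -14.6 kcal/mol between the minima at the two ends of the path, in free energy (harmonic, 1 M) at ωB97M-V/def2-TZVP//B3LYP-D3(BJ)/def2-SVP in the gas phase.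

Now the height of the climb, from two starting points. The saddle point stands at a barrier of 9.0 kcal/mol above the separated molecules, in electronic energy at B3LYP-D3(BJ)/def2-SVP in the gas phase. The figure that the question asks for is a barrier of 24.5 kcal/mol above the complex of the two partners, in free energy (harmonic, 1 M) at ωB97M-V/def2-TZVP//B3LYP-D3(BJ)/def2-SVP in the gas phase. The blind forecast of 28.0 kcal/mol for the barrier in free energy (harmonic, 1 M) above the complex of the two partners at ωB97M-V/def2-TZVP//B3LYP-D3(BJ)/def2-SVP in the gas phase came out 3.5 kcal/mol too high.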